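`C/[CH:8]=[CH:6]/CC#N.N#Cc1cccc([C:7](=[O:5])[O:2][OH:4])c1>>C[C@@H:8]1[C@@H:6](CC#N)[O:4]1.N#Cc1cccc([C:7]([OH:5])=[O:2])c1`

`C/[CH:8]=[CH:6]/C.N#Cc1cccc([C:7](=[O:5])[O:2][OH:4])c1>>C[C@H:8]1[C@H:6](C)[O:4]1.N#Cc1cccc([C:7]([OH:5])=[O:2])c1`

Read from left to right, both reactions drawn here are of one class: each is an epoxidation of an alkene by a peracid (the Prilezhaev reaction).

In both members the oxidant stays the same: a benzene ring carrying a cyano group and, one ring carbon away from it, a peracid group. In that peracid group, C7 is double-bonded to O5 and single-bonded to O2; O2 is bonded to O4, and O4 carries H4. The partner in each case is an open-chain alkene with a C8-C6 double bond, drawn trans, and C8 carries a methyl group in both.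

The bond changes are shared as well. O4 is handed over to the alkene: C8-O4 and C6-O4 form, and C8-C6 drops to a single bond, which closes a three-membered ring of C8, C6 and O4, the epoxide. O4-O2 breaks and O4-H4 breaks. H4 moves over to O5, where H4-O5 forms. C7-O5 drops to a single bond and O2-C7 rises to a double bond, which leaves a carboxylic acid on the ring. That cyanobenzoic acid is the other product of both members.

The one change is the group on C6, an atom that gains a bond to O4. In the methyl member that group is a methyl, which makes the alkene a butene with a methyl at each end. In the cyanomethyl member it is a methylene carbon bonded to C6, with a cyano group on that methylene, which makes the alkene a nitrile and places the nitrile carbon two bonds from C6. The epoxide keeps that group on C6 in each member.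

All barriers here are electronic energies in the gas phase; gaps of 1.0 kcal/mol or less are left uncalled; no structure is optimised anew for either level: the geometries are those of B3LYP-D3(BJ)/def2-SVP; either member's barrier starts from the separated molecules.

For the cyanomethyl member the barrier at B3LYP-D3(BJ)/def2-SVP is 10.5 kcal/mol, for the methyl member it is 7.8 kcal/mol: the methyl member has the lower barrier, by 2.7 kcal/mol.

At ωB97M-V/def2-TZVP, the cyanomethyl member has a barrier of 21.4 kcal/mol and the methyl member one of 18.1 kcal/mol; the methyl member's is the lower by 3.3 kcal/mol.

The change from B3LYP-D3(BJ)/def2-SVP to ωB97M-V/def2-TZVP moves the cyanomethyl member's barrier by +10.9 kcal/mol and the methyl member's by +10.3 kcal/mol: the gap (the methyl member's barrier less the cyanomethyl member's) goes from -2.7 kcal/mol to -3.3 kcal/mol and so moves by 0.6 kcal/mol.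

For the 474 pairs counted in this class, which 397 reactions make up, a single barrier moves by a median of 11.5 kcal/mol, the gap of a pair by a median of 0.7 kcal/mol, signs left aside; eight of ten gaps stay within 1.3 kcal/mol; 354 of the pairs have a gap that is called at B3LYP-D3(BJ)/def2-SVP: at ωB97M-V/def2-TZVP the order is kept in 334 of these, turned round in 2 and too close to call in 18; this pair is one of those counted.

Should a further pair of this class come up, the gap at ωB97M-V/def2-TZVP is estimated as the gap at B3LYP-D3(BJ)/def2-SVP, plus or minus 1.3 kcal/mol in eight cases of ten; against a gap's 0.7 kcal/mol, a barrier's own median move is 11.5 kcal/mol: twice as much or more; how true either level is lies outside these numbers.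

The gap of this pair moves by 0.6 kcal/mol, which lies within the 1.3 kcal/mol that covers eight cases of ten; the pair's order holds: the methyl member has the lower barrier at B3LYP-D3(BJ)/def2-SVP and at ωB97M-V/def2-TZVP.

How often such an estimate holds was counted on some computed cases of the class; for further cases it may hold less often.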